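The forecaster thought at once of a sigmatropic shift of the Claisen type on seeing `C[C:5]([O:2][C@H:1](OC(F)(F)F)[CH:6]=[CH2:8])=[CH2:7]` set beside `C[C:5](=[O:2])[CH2:7][CH2:8]/[CH:6]=[CH:1]\OC(F)(F)F`. The drawn structures say what has to happen. O2 links C5 and C1. C5 carries a methyl group and the methylene end C7. C1 carries the trifluoromethoxy group and the vinyl unit C6 and C8. In the product C7-C8 is a new bond and O2-C1 is lost. C5-O2 rises to a double bond, the ketone of the product, and C1-C6 rises to a double bond as well. C7-C5 drops to a single bond, and C6-C8 drops to a single bond. The six atoms C5, O2, C1, C6, C8 and C7 make up the ring at the transition state, and the arrangement asked about is the chair.

From there the forecaster reasoned through the substituents. The methyl group on C5 was expected to help somewhat, by feeding the enol ether part and by steadying the ketone to come. The forecaster thought the trifluoromethoxy group on C1 mattered more. Its oxygen should be able to support positive character growing on C1 as the bond to O2 stretches. That support would bring the barrier below that of the unsubstituted parent ether, and it would open the ring up, with both changing bonds stretched beyond those of the parent. The forecaster judged that the trifluoromethyl group blunts the donation, so that the effect would stay moderate. The cis alkene of the product would put the trifluoromethoxy group in the axial place of the chair, and the forecaster expected a small cost from that. For the two changing bonds it guessed a stretched breaking bond and a forming bond that would still be long. With both bonds part of the way and heat given off overall, the forecaster concluded that the transition state would be central.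

Now to the optimised chair itself, starting with geometry. The bond to be made is C7-C8, and at the saddle point the two methylene ends stand apart by a C7-C8 distance of 2.35 Å at the transition state; at the far end of the path the finished bond shows a C7-C8 distance of 1.55 Å at the product end of the path. On that carbon-carbon gap, the blind forecast of 2.30 Å for C7-C8 at the transition state was 0.05 Å too short, which counts as a hit.

The bond to be given up starts from an O2-C1 distance of 1.39 Å at the reactant end of the path. In the chair the calculation finds an O2-C1 distance of 1.90 Å at the transition state. The forecast of 2.05 Å for O2-C1 was 0.15 Å too long, which counts as a hit.

Distances tell where the atoms are; how the bonding is shared out in the ring needs another measure. A word on terms: by bond order is meant the Wiberg bond order in the IAO basis, by charge the IAO charge, at B3LYP-D3(BJ)/def2-SVP. The same two bonds appear as C7-C8 with a bond order of 0.31 at the transition state and O2-C1 with a bond order of 0.43. The four bonds around them that only change their order come in two pairs: C5-O2 with a bond order of 1.34 and C1-C6 with a bond order of 1.32 on one side, C7-C5 with a bond order of 1.50 and C6-C8 with a bond order of 1.56 on the other. Put as progress, C7-C8 stands at 32% of its change in bond order, and O2-C1 stands at 56% of its change in bond order. The calculation also states that at the transition state, O2-C1 is further along than C7-C8, and that the path has a single stage. For the pair as a whole, on average the two forming and breaking bonds stand at 44% of their change in bond order at the transition state. As to where on the path this saddle point lies, the blind forecast that the transition state would be central holds: the transition state is central.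

What remains is the question a synthetic chemist asks of any rearrangement: how high is the hill, and what lies beyond it? The convention comes before any energy: unless something else is named, an energy here is an electronic energy at B3LYP-D3(BJ)/def2-TZVP on geometries from B3LYP-D3(BJ)/def2-SVP in the gas phase, and a barrier is counted from the reactant at its lowest located minimum. Across the whole step the computed balance is a reaction energy of -18.8 kcal/mol in electronic energy between the separate, relaxed molecules of the two sides at B3LYP-D3(BJ)/def2-TZVP//B3LYP-D3(BJ)/def2-SVP in the gas phase. The climb to the chair comes out as a barrier of 28.2 kcal/mol in electronic energy above the reactant at its lowest located minimum at B3LYP-D3(BJ)/def2-TZVP//B3LYP-D3(BJ)/def2-SVP in the gas phase. Against that figure, the blind forecast of 25.0 kcal/mol for the barrier in electronic energy above the reactant at its lowest located minimum at B3LYP-D3(BJ)/def2-TZVP//B3LYP-D3(BJ)/def2-SVP in the gas phase was 3.2 kcal/mol too low.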